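What happens to the allyl group in this adduct, and how high is the barrier of that step?

Start from the drawing and read the groups at the reacting atoms: `CC(C)C[N+:3]([B-:7](F)(F)[CH2:6][CH:1]=[CH2:2])=[CH2:5]>>CC(C)C[N:3]([B:7](F)F)[CH2:5][CH2:2][CH:1]=[CH2:6]`. On the left, B7 bears two fluorines and is bonded to N3 and to the methylene carbon C6. C6 is bonded to C1, which is double-bonded to the methylene end C2. N3 carries an isobutyl group and is double-bonded to the methylene carbon C5. The formal charges are plus on N3 and minus on B7.

The step drawn here, read from left to right, is a transfer of the allyl group from boron to the imine carbon within the adduct of an allylborane with an imine, over a ring of six, giving an aminoborane.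

One bond forms, C2-C5, and one breaks, C6-B7. C1-C6 rises to a double bond, C2-C1 drops to a single bond, and N3-C5 drops to a single bond. At the saddle point the reacting atoms form a ring of six, a boat. The product has a new carbon-carbon bond between C2 and C5 and a methylene end at C6. Its N3 and B7 are formally neutral, and B7 bears three bonds.

The geometries come from B3LYP-D3(BJ)/def2-SVP; the barriers, electronic energies in the gas phase, count from the reactant at its lowest located minimum. The barrier of this step: 14.4 kcal/mol at M06-2X/def2-TZVP; 15.6 kcal/mol at ωB97M-V/def2-TZVP; the move, +1.2 kcal/mol. Computed alike, 192 steps of its class show a median move of +0.9 kcal/mol; the middle eight tenths reach from +0.5 kcal/mol to +1.2 kcal/mol: this step lies at the upper edge of that span. Take the barrier at M06-2X/def2-TZVP of a next step computed alike and add the median of its class; the barrier at ωB97M-V/def2-TZVP should lie within 0.4 kcal/mol of that: of the steps counted, eight of ten or more bear that out. This step's own barriers, 14.4 kcal/mol at M06-2X/def2-TZVP and 15.6 kcal/mol at ωB97M-V/def2-TZVP, differ by 1.2 kcal/mol; with the median added the sum reads 15.3 kcal/mol and misses by 0.3 kcal/mol: within the allowance. This step is one of the 192 steps counted.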